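I look at what sits on the reacting atoms. In the hydrogen member, `C/[C:5](O)=[C:7](\N)[C:8](=O)[CH3:1]`, C1 is a methyl carbon bonded to the carbonyl carbon C8. C8 is bonded to C7, which bears the amino group. C7 is doubly bonded to C5, and C5 bears a hydroxyl group and a methyl group. In the product `C[C:5](O)([C:7](N)=[C:8]=O)[CH3:1]` the C1-C8 bond breaks and the C1-C5 bond forms. The four atoms C1, C8, C7 and C5 make up the ring of the transition state.

Now the one change. In the methyl member, `C/[C:5](O)=[C:7](\N)[C:8](=O)[CH2:1]C`, C1 carries a methyl group in place of one hydrogen. The change sits directly on the atom that gives up one bond and takes up another. I commit to that: the varied group is on a reacting atom, and the rest of the skeleton is drawn alike in both.

What would one expect from the structures alone? The forecaster pictured C1 at the saddle point as bridging C8 and C5 and somewhat short of electrons. It reasoned that a methyl group on such a carbon would donate to it and would steady the saddle point against the reactant. The forecaster thought that resistance at the forming bond would work against this, but expected the electronic effect to outweigh it. One would therefore expect the methyl member to have the lower barrier.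

I need energies now, and here is the convention: barriers are counted from the reactant as the data set optimised it on its own; unless something else is named they are given in electronic energy, in the gas phase, at B3LYP-D3/TZVP. The energies are the RGD1 data set's own, at B3LYP-D3/TZVP; the set assigned each saddle point to its reaction with a trained classifier and reports no path followed from any of them at a DFT level; bond orders and charges are ours, at B3LYP-D3(BJ)/def2-SVP on the data set's geometries.

On the two barriers: the blind forecast that the methyl member would have the lower barrier does not hold: the barrier in electronic energy at B3LYP-D3/TZVP in the gas phase (above the reactant as the data set optimised it on its own) for the hydrogen member, 79.1 kcal/mol, and that for the methyl member, 78.9 kcal/mol, are about the same. The calculation gives the gap directly: the barrier in electronic energy at B3LYP-D3/TZVP in the gas phase (above the reactant as the data set optimised it on its own) of the methyl member and that of the hydrogen member lie 0.2 kcal/mol apart, which counts as about the same.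

Next I look at each saddle point. One definition comes beforehand: by bond order is meant the Wiberg bond order in the IAO basis, at B3LYP-D3(BJ)/def2-SVP on the data set's geometries. The group stands on C1. I ask about the two bonds that C1 shares. The calculation gives this for one member: C1-C8 at the transition state of the hydrogen member, 2.00 Å, is shorter than C1-C5, 2.18 Å. For the other, C1-C5 at the transition state of the methyl member, 2.20 Å, is longer than C1-C8, 2.03 Å. Setting the members side by side, the two members are about the same in the C1-C5 distance, the C1-C8 distance, the share of its change in bond order that C1-C5 has made and the share of its change in bond order that C1-C8 has made, all at the transition state. On position, the transition state is central in both members.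

What remains is the product side, where the calculation finds that the reaction energy in electronic energy at B3LYP-D3/TZVP in the gas phase (between the molecules of the two sides, each as the data set optimised it on its own) for the hydrogen member, 26.3 kcal/mol, is higher than that for the methyl member, 24.9 kcal/mol.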